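A: Start with the drawing, `C[C:3](=[C:8]([OH:4])[NH2:2])[CH3:7]`. C8 carries a hydroxyl group through O4 and an amino group through N2, and it is doubly bonded to C3. C3 bears two methyl groups; one of them is C7, with H7 on it.

B: And the products are `C[C:3]([C-:8]=[NH2+:2])=[CH2:7]` and water, `[OH2:4]`. Which bonds have to go?

A: C8-O4 breaks and C7-H7 breaks, while O4-H7 forms. In the drawing C8-C3 drops to a single bond, and C7-C3 and C8-N2 each rise to a double bond. C8 is left with a formal negative charge beside a formally positive N2.

B: The ring at the transition state?

A: Five atoms: H7, C7, C3, C8 and O4. N2 stands outside it.

B: What would somebody say who had only these structures?

A: The forecaster reasoned that the amino lone pair would push into C8 as the hydroxyl group leaves. It thought that the methyl hydrogen is not acidic, so its transfer should wait until the oxygen has become basic enough. The carbon-oxygen cleavage was therefore expected to come before the loss of the hydrogen, and the path was expected to run in two stages. The forecaster judged the product at C8 to be high in energy, so the transition state should sit late. The forecaster argued that the cyclic geometry, the reluctant hydrogen donor and the costly product should make the barrier very high.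

B: Then let us walk the path. Conventions, please.

A: For all that comes, the level is B3LYP-D3(BJ)/def2-SVP in the gas phase and the energies are given in electronic energy, unless something else is named; a barrier is counted from the minimum at the reactant end of the path. Also, bond orders are Wiberg bond orders in the IAO basis.

B: Take a point on the climb and look at the three bonds around O4 and H7.

A: In the calculation, at 25% of the stretch of the path in which the bonds change the electronic energy at B3LYP-D3(BJ)/def2-SVP in the gas phase is 52.2 kcal/mol above the minimum at the reactant end of the path, with O4-H7 at 1.56 Å (bond order 0.13), C8-O4 at 1.72 Å (0.72), C7-H7 at 1.17 Å (0.78).

B: Where does the top come?

A: On that, the transition state lies at 42% of the stretch of the path in which the bonds change. The climb comes out as a 77.1 kcal/mol barrier in electronic energy above the minimum at the reactant end of the path at B3LYP-D3(BJ)/def2-SVP in the gas phase. The second level, on the same geometry, yields an 80.1 kcal/mol barrier in electronic energy above the minimum at the reactant end of the path at ωB97M-V/def2-TZVP//B3LYP-D3(BJ)/def2-SVP in the gas phase.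

B: And the number set against it?

A: The blind forecast of 53.0 kcal/mol for the barrier in electronic energy above the minimum at the reactant end of the path at B3LYP-D3(BJ)/def2-SVP in the gas phase was 24.1 kcal/mol too low.

B: How do the two breaking bonds share the path?

A: The sequence: the blind forecast that C8-O4 would change before C7-H7 along the path does not hold: along the path C7-H7 and C8-O4 change together. For the new bond to hydrogen and the leaving oxygen, along the path O4-H7 and C8-O4 change together.

B: That bears on the number of stages.

A: The blind forecast that the path would run in two stages does not hold: the path runs in one stage.

B: What about the character of the saddle point itself?

A: As to its position, the forecast that the transition state would be late holds: judged by how far the bond changes have come, the transition state is late.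

B: Last, the product end. What remains between the water and the carbon fragment there?

A: Close to the end of the stretch, at 98% of the stretch of the path in which the bonds change the electronic energy at B3LYP-D3(BJ)/def2-SVP in the gas phase is 60.5 kcal/mol above the minimum at the reactant end of the path, with O4-H7 at 0.96 Å (bond order 0.84), C8-O4 at 2.25 Å (0.14), C7-H7 at 2.19 Å (0.02).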